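`C/[N:8]=[N+:6](\C)[N-:7]C(=O)C(F)(F)F.N#C[C:1](C#N)=[CH2:2]`

Notes for later use, this step only. On the three-nitrogen chain, N8 carries a methyl group, the central N6 carries a methyl group and the formal plus charge, and N7 carries the formal minus charge and a trifluoroacetyl group. On the alkene, C1 carries both cyano groups and C2 is a methylene end. The step as drawn: `C/[N:8]=[N+:6](\C)[N-:7]C(=O)C(F)(F)F.N#C[C:1](C#N)=[CH2:2]>>C[N:8]1[N:6](C)[N:7](C(=O)C(F)(F)F)[C:1](C#N)(C#N)[CH2:2]1`.

The step drawn here, read from left to right, is a 1,3-dipolar cycloaddition of an azimine to an alkene.

Reading the two sides against each other: N8-C2 forms and N7-C1 forms, so a ring closes. The methyl-bearing end of the chain pairs with the methylene end of the alkene, and the acylated end of the chain pairs with the carbon that holds the two cyano groups. N8-N6 drops to a single bond, and C2-C1 drops to a single bond. N6 gets no new bond; in the product it is bonded to N8, N7 and its methyl group. The formal charges on N6 and N7 are gone on the right-hand side. Every substituent stays on the atom that held it on the left. In the product the ring has five members, three nitrogens and two carbons.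

The drawing leaves two things open: where the transition state lies, and how the two new bonds share out their change.

Conventions for the numbers: energies are given in electronic energy at B3LYP-D3(BJ)/def2-SVP in the gas phase, unless something else is named, and a barrier is counted from the complex of the two partners. Also, the bond orders are of Wiberg's kind, in the IAO basis.

Look at N8 and C2, and at N7 and C1. 1% into the stretch of the path in which the bonds change, the electronic energy at B3LYP-D3(BJ)/def2-SVP in the gas phase stands at 7.6 kcal/mol above the complex of the two partners; N8-C2 is 2.55 Å long (bond order 0.08), N7-C1 is 2.79 Å long (0.03).

Where does the transition state lie? The transition state lies at 35% of the stretch of the path in which the bonds change.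

How far have the forming bonds moved in bond order by then? The two forming bonds have made 34% of their change in bond order at the transition state, on average: by that measure (under 40% early, over 60% late) it is early; where it lies on the way, in per cent of the stretch, is another measure.

The climb to that transition state comes out, in the calculation, as a 15.5 kcal/mol barrier in electronic energy above the complex of the two partners at B3LYP-D3(BJ)/def2-SVP in the gas phase. Right beside it stands a 22.1 kcal/mol barrier in electronic energy above the complex of the two partners at ωB97M-V/def2-TZVP//B3LYP-D3(BJ)/def2-SVP in the gas phase.

Which of the two new bonds has come further at that point? N8-C2 is further along than N7-C1 at the transition state.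

And along the whole stretch, do the two bonds change together or one after the other? Along the path N7-C1 lags behind N8-C2. N8-C2 is half changed at 33% of the stretch of the path in which the bonds change, and N7-C1 is half changed at 79% of that stretch. The path runs in two stages through a single transition state, with no minimum between them.

Look once more at N8-C2 and N7-C1. 99% into the stretch of the path in which the bonds change, the electronic energy at B3LYP-D3(BJ)/def2-SVP in the gas phase stands at 1.3 kcal/mol above the complex of the two partners; N8-C2 is 1.47 Å long (bond order 0.98), N7-C1 is 1.59 Å long (0.85).

At 99% of that stretch the path is not yet at its end: the energy there lies 8.5 kcal/mol above the minimum at the product end of the path. The calculation gives a -7.2 kcal/mol reaction energy in electronic energy between the minima at the two ends of the path at B3LYP-D3(BJ)/def2-SVP in the gas phase.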